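`COc1ccc([C@@H:8]([CH:3]=[CH2:4])[O:9][C:7]#[N:5])cc1`

Notes to self on the allyl cyanate to isocyanate shift. The reacting atoms make a ring of six at the transition state: C8, C3, C4, N5, C7, O9. Going round it in the reactant `COc1ccc([C@@H:8]([CH:3]=[CH2:4])[O:9][C:7]#[N:5])cc1`: C8 is the carbon that carries the methoxyphenyl ring, the vinyl group and the cyanate oxygen. C3 and C4 are the vinyl carbons, C4 being the terminal methylene. O9 links C8 to C7, and C7 has a triple bond to N5.

The product is `COc1ccc(/[CH:8]=[CH:3]\[CH2:4][N:5]=[C:7]=[O:9])cc1`. Reading the two drawings against each other gives the bookkeeping. N5-C4 forms. O9-C8 breaks. C8-C3 rises to a double bond, and C3-C4 drops to a single bond, so the alkene moves one position along the chain and ends up next to the aryl ring. Within the three-atom unit, C7-O9 rises to a double bond while N5-C7 drops to a double bond, so the cyanate becomes an isocyanate, now attached through nitrogen at the former methylene end.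

Questions to carry along the path. Do the carbon-oxygen bond and the carbon-nitrogen bond change together, or one after the other? How high is the climb? What do the two bonds look like in the middle of the stretch, and what at its end?

Conventions, so I do not mix things up later: by bond order is meant the Wiberg bond order in the IAO basis, by charge the IAO charge. And for energies: unless something else is named, an energy here is an electronic energy at B3LYP-D3(BJ)/def2-SVP in the gas phase, and a barrier is counted from the minimum at the reactant end of the path.

Sequence of the two sigma bonds: along the path N5-C4 lags behind O9-C8.

Next, the height of the top of the path. The calculation gives a barrier in electronic energy above the minimum at the reactant end of the path at B3LYP-D3(BJ)/def2-SVP in the gas phase that comes to 8.9 kcal/mol. A single point on the same geometries gives a barrier in electronic energy above the minimum at the reactant end of the path at ωB97M-V/def2-TZVP//B3LYP-D3(BJ)/def2-SVP in the gas phase that comes to 15.1 kcal/mol.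

Now a look at the middle of the stretch. The things to check there are the two distances across the ring, from O9 to C8 and from N5 to C4, along with their bond orders and the energy. 49% into the stretch of the path in which the bonds change, the electronic energy at B3LYP-D3(BJ)/def2-SVP in the gas phase stands at 7.3 kcal/mol above the minimum at the reactant end of the path; N5-C4 is 2.37 Å long (bond order 0.25), O9-C8 is 2.31 Å long (0.16).

What remains is the product end. Same two contacts again: is there anything left between O9 and C8, and where does the new link from nitrogen to the methylene carbon stand? The energy relative to the starting cyanate is worth noting down there too. 99% into that stretch the energy stands at -21.5 kcal/mol; N5-C4 is 1.51 Å long (bond order 0.90), O9-C8 is 2.84 Å long (0.01).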